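Notes for later, starting at the reactant end of the path, where no bond has started to change yet, with the step as drawn: `C/[C:8](=[CH:7]/[C:1](C(F)(F)F)=[O:2])[O:9][C:3](=O)c1c(F)c(F)c(F)c(F)c1F>>C[C:8](/[CH:7]=[C:1](/C(F)(F)F)[O:2][C:3](=O)c1c(F)c(F)c(F)c(F)c1F)=[O:9]`.

As drawn, from left to right, this step is a 1,5-shift of an acyl group between the two oxygens of an enol ester of a 1,3-dicarbonyl compound.

Left side, atom by atom. C8 carries a methyl group, a double bond to C7 and a single bond to O9. C7 carries one hydrogen and links C8 to C1. C1 carries a trifluoromethyl group and a double bond to O2, so that end of the chain is a ketone. O9 is the ester oxygen, joined to C8 on one side and to C3 on the other. C3 is the acyl carbon, the atom that travels. It has its own carbonyl oxygen, which bears no label, and a pentafluorophenyl group: a benzene ring with fluorine on all five carbons other than the one bonded to C3. Both stay on C3 through the step.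

Right side. The chain O2, C1, C7, C8, O9 is still there in the same sequence, and C3 now stands on O2. O2 is the ester oxygen now, on C1. O9 is a ketone oxygen on C8, so the methyl end of the chain has become the ketone end. The carbon-carbon double bond has moved to the other side of C7.

Bond by bond, O2-C3 forms and O9-C3 breaks. Those are the only two bonds made or lost outright. The four bonds of the chain change order, and the drawn structures show each change plainly: C1-C7 rises to a double bond, C8-O9 rises to a double bond, O2-C1 drops to a single bond and C7-C8 drops to a single bond.

What stands at the reacting atoms: the carbon next to O2 bears the trifluoromethyl group, the carbon next to O9 bears the methyl group, and C7 between them bears only its hydrogen. The two ends of the chain differ, so the two sides of the arrow are isomers and two different molecules. On C3, the two ring carbons flanking the point of attachment each carry fluorine.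

At B3LYP-D3(BJ)/def2-SVP in the gas phase: electronic energies, counted from the minimum at the reactant end of the path; a bond's progress is the share made of its change in Wiberg bond order between the path's two ends.

The step has a barrier of 13.9 kcal/mol and a reaction energy of +0.5 kcal/mol.

The saddle point in numbers: O2-C3 1.75 Å (bond order 0.46) and O9-C3 1.76 Å (bond order 0.46).

At the saddle point the two forming and breaking bonds have come 51% of their way on the mean; its class, 73 steps computed alike, has a median of 50%, with eight of ten from 49% to 51%: this step lies at the upper edge of that span, within a point of its end.

Up to a reaction energy of +0.3 kcal/mol, their median, these steps make up the half with the lower reaction energies, with saddle points at a median of 50%; the other half at 51%: within a point of each other: in this class the two halves do not part; this step is of the half with the higher reaction energies.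

Three classes, computed alike and ordered by their median reaction energies, each with that median and, behind it, the median of how far the bonds have come at its saddle points: 149 steps of the kind a 1,3-dipolar cycloaddition of a nitrile imine to an alkyne: -107.9 kcal/mol, 15%; 54 steps of the kind a ring closure of an alpha-diazoimine to a 1,2,3-triazole: -22.4 kcal/mol, 20%; this step's own class, 73 steps: +0.3 kcal/mol, 50%.

On a next step of this step's class allow for one point to either side of the class's median: eight of ten or more of its steps lie within that.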